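In `[H]/N=[CH:2]\[N:7](C)[CH:6](C)[NH2:3]>>C/[N:7]=[CH:6]\C.[H]/N=[CH:2]\[NH2:3]` the bonds to be made and broken are these: N3-C2 forms, N7-C2 and C6-N3 break, and C6-N7 rises to a double bond. The reactant `[H]/N=[CH:2]\[N:7](C)[CH:6](C)[NH2:3]` is an open chain. C2 carries a hydrogen and a doubly bonded imino nitrogen, and a single bond joins it to N7. N7 bears a methyl group and links C2 to C6. C6 carries a hydrogen, a methyl group and the amino nitrogen N3. Four atoms take part in the bond changes: N3, C2, N7 and C6. The imino nitrogen and the two methyl groups stay on the atoms that carry them. The step thus moves the amino nitrogen N3 from C6 to C2, and at the transition state N3, C2, N7 and C6 form a ring of four atoms. The two products are `C/[N:7]=[CH:6]\C`, which holds C6 and N7 with their methyl groups, and `[H]/N=[CH:2]\[NH2:3]`, which holds C2 and N3 with the imino nitrogen.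

For the climb along this path, what follows is electronic energy at B3LYP-D3(BJ)/def2-SVP in the gas phase wherever nothing else is named, with each barrier counted from the minimum at the reactant end of the path. In the same way, by bond order is meant the Wiberg bond order in the IAO basis. The atoms to watch are N3 and C2, with N7-C2 and C6-N3 beside them. At 2% of the stretch of the path in which the bonds change the electronic energy at B3LYP-D3(BJ)/def2-SVP in the gas phase is 23.2 kcal/mol above the minimum at the reactant end of the path, with N3-C2 at 2.35 Å (bond order 0.04), N7-C2 at 1.45 Å (1.01), C6-N3 at 1.45 Å (1.01).

Do N7-C2 and N3-C2 change together or one after the other? Along the path N7-C2 and N3-C2 change together. N3-C2 is half changed at 49% of the stretch of the path in which the bonds change, and N7-C2 is half changed at 48% of that stretch. And how do N3-C2 and C6-N3 compare along the path? Along the path N3-C2 changes before C6-N3. C6-N3 is half changed at 69% of the stretch of the path in which the bonds change. Along the path the bonds change in one stage.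

Where does the transition state lie? The transition state comes at 61% of the stretch of the path in which the bonds change. Judged by how far the bond changes have come, the transition state is central. How high is it? The calculation assigns the step a barrier in electronic energy above the minimum at the reactant end of the path at B3LYP-D3(BJ)/def2-SVP in the gas phase that comes to 72.4 kcal/mol. Beside it stands a barrier in electronic energy above the minimum at the reactant end of the path at ωB97M-V/def2-TZVP//B3LYP-D3(BJ)/def2-SVP in the gas phase that comes to 73.2 kcal/mol. At the transition state the bonds to look at are N3-C2, N7-C2 and C6-N3 once more. At 61% of the stretch of the path in which the bonds change the electronic energy at B3LYP-D3(BJ)/def2-SVP in the gas phase is 72.4 kcal/mol above the minimum at the reactant end of the path, with N3-C2 at 1.59 Å (bond order 0.77), N7-C2 at 2.04 Å (0.37), C6-N3 at 1.63 Å (0.72).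

At 61% of that stretch the path is not yet at its end: the energy there lies 60.0 kcal/mol above the minimum at the product end of the path. For the whole step the calculation gives a 12.4 kcal/mol reaction energy in electronic energy between the minima at the two ends of the path at B3LYP-D3(BJ)/def2-SVP in the gas phase.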